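How much does the computed barrier of this step depend on the way it is calculated?

Let us begin with the groups at the reacting atoms, as drawn in `[CH:8]#[N+:4][CH2-:9].CN(C)C(=O)[C:6]1=[CH:7]CCC1>>CN(C)C(=O)[C@:6]12CCC[C@H:7]1[CH2:9][N:4]=[CH:8]2`. As drawn, from left to right, this step is a 1,3-dipolar cycloaddition of a nitrile ylide to an alkene. In the ylide, C8 carries one hydrogen and a triple bond to N4, which holds the positive charge. C9 is a methylene end with the negative charge, singly bonded to N4. The alkene is a cyclopentene, and its double bond joins C6 and C7. C6 carries a dimethylamide group, attached through the carbonyl carbon, and a ring methylene; C7 carries one hydrogen and a ring methylene.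

Two bonds form in this step. C8-C6 joins the hydrogen-bearing end of the ylide to the amide-bearing alkene carbon, and C9-C7 joins the methylene end to the other alkene carbon. C6-C7 drops to a single bond. The product has a new ring of five atoms, made up of C6, C7, C9, N4 and C8, fused to the carbocycle along C6-C7. C6 is now a quaternary carbon, and N4 is neutral, with a double bond to C8.

Gas phase, electronic energies, barriers from the separated molecules; the geometries come from B3LYP-D3(BJ)/def2-SVP. 3.4 kcal/mol at B3LYP-D3(BJ)/def2-SVP, 6.0 kcal/mol at ωB97M-V/def2-TZVP: this step's barrier moves by +2.6 kcal/mol between the two. That move has a median of +2.9 kcal/mol in its class (250 steps computed alike) and runs from +2.4 kcal/mol to +3.5 kcal/mol in eight of ten: this step lies inside that span. What carries over to a next step computed alike is the barrier at B3LYP-D3(BJ)/def2-SVP plus the class's median, with an allowance of 0.6 kcal/mol, as an estimate of the barrier at ωB97M-V/def2-TZVP: in eight of ten cases or more a counted step stayed within the allowance. Taken as it is, this step's barrier at B3LYP-D3(BJ)/def2-SVP misses the one at ωB97M-V/def2-TZVP by 2.6 kcal/mol; with the median added it reads 6.3 kcal/mol and misses by 0.3 kcal/mol: within the allowance. This step does not belong to the 250 steps counted.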